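`O=[C:5]=[CH:2]F.FC(F)(F)c1ccc([CH:8]=[O:1])cc1`

Fluorine sits on C2, right beside the ketene carbon C5, and C2 also keeps one hydrogen. The aldehyde carbon C8 carries one hydrogen and a benzene ring with a trifluoromethyl group at the opposite ring position, and O1 is its carbonyl oxygen. The step as drawn is `O=[C:5]=[CH:2]F.FC(F)(F)c1ccc([CH:8]=[O:1])cc1>>O=[C:5]1[C@@H:2](F)[C@@H:8](c2ccc(C(F)(F)F)cc2)[O:1]1`. The step drawn here, read from left to right, is a [2+2] cycloaddition of a ketene with a carbonyl compound to a beta-lactone.

Two bonds form: C2-C8 and C5-O1. C2-C5 drops to a single bond, and C8-O1 drops to a single bond. Drawn on the right, C5 keeps its double bond to the outer oxygen.

From the structures one would expect C5 to be strongly electrophilic, and one would expect O1 to be the nucleophilic end of the aldehyde. The forecaster reasoned that O1 would attack C5 first, and that C2 would swing toward C8 only once that contact was established. The trifluoromethyl group should make C8 more electrophilic and should aid the closure of C2-C8. The fluorine on C2 was thought to leave that order unchanged. The forecaster argued that an aldehyde would be a poor partner for the ketene, and it expected a demanding climb. The forecaster judged that the transition state would be central, with C5-O1 largely formed and C2-C8 still long. The forecaster concluded that the path would pass through one transition state and run in two stages.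

Now the calculation. Barriers are counted from the complex of the two partners; unless something else is named they are given in electronic energy, in the gas phase, at B3LYP-D3(BJ)/def2-SVP, and bond orders are Wiberg bond orders in the IAO basis and charges are IAO charges.

Watch the atoms C2 and C8, and the atoms C5 and O1: at 1% of the stretch of the path in which the bonds change the electronic energy at B3LYP-D3(BJ)/def2-SVP in the gas phase is 8.0 kcal/mol above the complex of the two partners, with C2-C8 at 2.72 Å (bond order 0.04), C5-O1 at 2.28 Å (0.08). Where does the transition state lie? The transition state comes at 23% of the stretch of the path in which the bonds change. The climb to it comes out as a 14.7 kcal/mol barrier in electronic energy above the complex of the two partners at B3LYP-D3(BJ)/def2-SVP in the gas phase, beside a 17.9 kcal/mol barrier in electronic energy above the complex of the two partners at ωB97M-V/def2-TZVP//B3LYP-D3(BJ)/def2-SVP in the gas phase. The blind forecast of 24.0 kcal/mol for the barrier in electronic energy above the complex of the two partners at B3LYP-D3(BJ)/def2-SVP in the gas phase lies 9.3 kcal/mol over the calculated value. On where that point stands on the path, the blind forecast that the transition state would be central does not hold: judged by how far the bond changes have come, the transition state is early. As to the sequence, the forecast that C5-O1 would change before C2-C8 along the path stays open: the calculation does not settle it. The forecast that the path would run in two stages does not hold: along the path the bonds change in one stage.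

Now back to the atoms C2, C8, C5 and O1: at 98% of the stretch of the path in which the bonds change the electronic energy at B3LYP-D3(BJ)/def2-SVP in the gas phase is 19.4 kcal/mol below the complex of the two partners, with C2-C8 at 1.61 Å (bond order 0.90), C5-O1 at 1.39 Å (0.97). The point at 98% of that stretch is not the path's end: its energy stands 13.5 kcal/mol above the minimum at the product end of the path. The calculation finds a reaction energy in electronic energy between the minima at the two ends of the path at B3LYP-D3(BJ)/def2-SVP in the gas phase that comes to -32.9 kcal/mol.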